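`FC(F)(F)[C:8]1=[CH:6][C@H:1]2O[C@@H:7]1[CH:3]=[CH:9]2`

A: In all four reactants C8 carries the group that varies, and its double-bond partner C6 carries a hydrogen. C7 is the ring-junction carbon bonded to C8, C1 the one bonded to C6, and an oxygen bridges C1 and C7. A second double bond, C3-C9, links the two junctions on the other side.

B: And the four groups?

A: The trifluoromethyl member is `FC(F)(F)[C:8]1=[CH:6][C@@H:1]2[CH:9]=[CH:3][C@H:7]1O2`, the 4-(methoxycarbonyl)phenyl member is `COC(=O)c1ccc([C:8]2=[CH:6][C@H:1]3[CH:9]=[CH:3][C@@H:7]2O3)cc1`, the nitro member is `O=[N+]([O-])[C:8]1=[CH:6][C@@H:1]2[CH:9]=[CH:3][C@H:7]1O2` and the fluoro member is `F[C:8]1=[CH:6][C@@H:1]2[CH:9]=[CH:3][C@H:7]1O2`. C8 is bonded to a carbon atom in the trifluoromethyl and 4-(methoxycarbonyl)phenyl members, to a nitrogen in the nitro member and to a fluorine in the fluoro member. In the 4-(methoxycarbonyl)phenyl member the ester stands on the ring carbon opposite the one bonded to C8.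

B: What happens to the skeleton?

A: Take the trifluoromethyl case: `FC(F)(F)[C:8]1=[CH:6][C@H:1]2O[C@@H:7]1[CH:3]=[CH:9]2>>FC(F)(F)[C:8]#[CH:6].o1[cH:1][cH:9][cH:3][cH:7]1`. Two bonds break, C1-C6 and C7-C8. C8-C6 rises to a triple bond, C1-C9 and C3-C7 each rise to a double bond, and C9-C3 drops to a single bond. The products are furan and an alkyne that keeps the group on one of its carbons.

B: Then the group sits directly on one breaking bond, C7-C8, and one atom away from the other, C1-C6. What would one expect from the structures alone?

A: The forecaster reasoned that whatever stabilized the emerging alkyne would lower the barrier. It thought that the nitro group would be the strongest acceptor here and would conjugate with the developing triple bond. It expected that this group would also draw electron density out of C7-C8 and give the lowest barrier.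

B: And the aryl group?

A: The forecaster judged that it would come second because the forming triple bond would gain conjugation with the arene. The trifluoromethyl group was thought to withdraw inductively without conjugating, and the forecaster concluded that it would come third.

B: That leaves fluorine.

A: The forecaster reasoned that placing fluorine on a triple-bond carbon would be costly. It expected that the fluoro member would be the hardest to fragment.

B: Let us go to the energies.

A: Energies are given in electronic energy at ωB97M-V/def2-TZVP//B3LYP-D3(BJ)/def2-SVP in the gas phase, unless something else is named, and a barrier is counted from the reactant at its lowest located minimum. Now the barriers. The blind forecast that the barriers would rise in the order the nitro member, the 4-(methoxycarbonyl)phenyl member, the trifluoromethyl member and the fluoro member does not hold: in rising order of the barrier in electronic energy above the reactant at its lowest located minimum at ωB97M-V/def2-TZVP//B3LYP-D3(BJ)/def2-SVP in the gas phase: the trifluoromethyl member, 41.0 kcal/mol, and the 4-(methoxycarbonyl)phenyl member, 41.9 kcal/mol, about the same; the nitro member, 46.9 kcal/mol; the fluoro member, 50.0 kcal/mol. The series covers a range of 9.0 kcal/mol between the lowest and the highest value of the barrier in electronic energy above the reactant at its lowest located minimum at ωB97M-V/def2-TZVP//B3LYP-D3(BJ)/def2-SVP in the gas phase in the series.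

B: What comes next?

A: The energy of the whole fragmentation. Computed from reactant to furan and alkyne, in rising order of the reaction energy in electronic energy between the separate, relaxed molecules of the two sides at ωB97M-V/def2-TZVP//B3LYP-D3(BJ)/def2-SVP in the gas phase: the 4-(methoxycarbonyl)phenyl member, 14.4 kcal/mol; the trifluoromethyl member, 21.4 kcal/mol; the fluoro member, 26.9 kcal/mol; the nitro member, 31.7 kcal/mol.

B: Does the reaction energy go along with the barrier here?

A: Among the four members, in four of the five pairs that differ in both, the lower barrier in electronic energy above the reactant at its lowest located minimum at ωB97M-V/def2-TZVP//B3LYP-D3(BJ)/def2-SVP in the gas phase goes with the lower reaction energy between the separate, relaxed molecules of the two sides, in the other one with the higher.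

B: And the bond lengths at the transition state?

A: In the optimised saddle points, in rising order of the length of C1-C6 at the transition state: the 4-(methoxycarbonyl)phenyl member, 1.90 Å; the nitro member, 2.13 Å; the trifluoromethyl member, 2.18 Å; the fluoro member, 2.42 Å. For the other breaking bond, in rising order of the length of C7-C8 at the transition state: the fluoro member, 2.00 Å; the trifluoromethyl member, 2.14 Å; the nitro member, 2.22 Å; the 4-(methoxycarbonyl)phenyl member, 2.44 Å.

B: Does the C1-C6 distance go along with the barrier?

A: Among the four members, in four of the five pairs that differ in both, the lower barrier in electronic energy above the reactant at its lowest located minimum at ωB97M-V/def2-TZVP//B3LYP-D3(BJ)/def2-SVP in the gas phase goes with the shorter C1-C6 distance at the transition state, in the other one with the longer.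

B: And the C7-C8 distance?

A: Among the four members, in four of the five pairs that differ in both, the lower barrier in electronic energy above the reactant at its lowest located minimum at ωB97M-V/def2-TZVP//B3LYP-D3(BJ)/def2-SVP in the gas phase goes with the longer C7-C8 distance at the transition state, in the other one with the shorter.

B: How evenly do the two breaking bonds change in each member?

A: The bond orders are of Wiberg's kind, in the IAO basis, at B3LYP-D3(BJ)/def2-SVP. Begin with the trifluoromethyl member, where the calculation assigns a synchronicity of 1.00 at the transition state of the trifluoromethyl member. C7-C8 and C1-C6 are about equally far along at the transition state of the trifluoromethyl member. The two breaking bonds have made 61% of their change in bond order on average at the transition state of the trifluoromethyl member, and the transition state of the trifluoromethyl member is late.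

B: And the aryl case?

A: There C7-C8 is further along than C1-C6 at the transition state of the 4-(methoxycarbonyl)phenyl member, and the computed structure has a synchronicity of 0.76 at the transition state of the 4-(methoxycarbonyl)phenyl member. The two breaking bonds have made 59% of their change in bond order on average at the transition state of the 4-(methoxycarbonyl)phenyl member, and the transition state of the 4-(methoxycarbonyl)phenyl member is central.

B: Where does the fluoro member stand?

A: At the transition state of the fluoro member, C7-C8 is less advanced than C1-C6, with a synchronicity of 0.88 at the transition state of the fluoro member. The two breaking bonds have made 63% of their change in bond order on average at the transition state of the fluoro member, and the transition state of the fluoro member is late.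

B: That leaves the nitro member.

A: Its saddle point has a synchronicity of 0.93 at the transition state of the nitro member. The two breaking bonds have made 63% of their change in bond order on average at the transition state of the nitro member, and the transition state of the nitro member is late.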